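Notes to self on this ring closure. Start from the reactant `O=C(C/[CH:2]=[N:5]/[CH3:4])[N:6]=[CH2:8]` and the product `O=C1C[CH:2]([N:5]=[CH2:4])[N:6]1[CH3:8]`. The chain has a carbonyl carbon in the middle. On one side it carries N6, which is doubly bonded to the terminal methylene C8. On the other side it carries a methylene group, then C2, which is doubly bonded to N5. N5 bears the methyl carbon C4, and H4 is one of the hydrogens on C4.

What has to happen, read off the drawings: C4-H4 breaks and C8-H4 forms, which moves the hydrogen from one end of the molecule to the other. C2-N6 forms. As drawn, C2-N5 drops to a single bond, C4-N5 rises to a double bond, and C8-N6 drops to a single bond. The product has a four-membered ring made of the carbonyl carbon, the methylene carbon, C2 and N6, with a methyl group on N6 and an imine nitrogen on C2. At the transition state the reacting atoms H4, C4, N5, C2, N6 and C8 form a ring of six.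

Now the blind view from the structures alone. The forecaster reasoned that closing a four-membered ring from an open chain should be costly, so that the barrier would stand above that of an ordinary transfer of this type. It thought that the product would gain nothing in energy over the reactant, and it expected a late transition state for that reason. The forecaster argued that C8 should take up the hydrogen readily, and that N6 could attack C2 only afterwards. The hydrogen transfer was therefore expected to run ahead of the ring bond. The forecaster pictured all of this as one event, and it expected no intermediate along the way.

Conventions before any number: energies are given in electronic energy at B3LYP-D3(BJ)/def2-SVP in the gas phase, unless something else is named, and a barrier is counted from the minimum at the reactant end of the path. Also, by bond order is meant the Wiberg bond order in the IAO basis.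

Where do the three atom pairs that matter stand near the start of the stretch? In the calculation, 3% into the stretch of the path in which the bonds change, the electronic energy at B3LYP-D3(BJ)/def2-SVP in the gas phase stands at 19.8 kcal/mol above the minimum at the reactant end of the path; C8-H4 is 2.10 Å long (bond order 0.04), C2-N6 is 2.28 Å long (0.07), C4-H4 is 1.11 Å long (0.90).

Next thing to look at is the hydrogen between its two carbons, and the distance from N6 to C2, close to the top of the profile. There, 51% into that stretch the energy stands at 38.5 kcal/mol; C8-H4 is 1.50 Å long (bond order 0.35), C2-N6 is 1.91 Å long (0.44), C4-H4 is 1.29 Å long (0.58).

How high is the top itself? The path shows a barrier in electronic energy above the minimum at the reactant end of the path at B3LYP-D3(BJ)/def2-SVP in the gas phase that comes to 38.6 kcal/mol. A single-point energy on the same geometries yields a barrier in electronic energy above the minimum at the reactant end of the path at ωB97M-V/def2-TZVP//B3LYP-D3(BJ)/def2-SVP in the gas phase that comes to 43.0 kcal/mol. On the height: the blind forecast of 45.0 kcal/mol for the barrier in electronic energy above the minimum at the reactant end of the path at B3LYP-D3(BJ)/def2-SVP in the gas phase lies 6.4 kcal/mol over the calculated value.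

Where on the path is the saddle point? The transition state comes at 53% of the stretch of the path in which the bonds change. The blind forecast that the transition state would be late does not hold: judged by how far the bond changes have come, the transition state is central.

Do the ring bond and the breaking bond to hydrogen go separately? The computed bond orders say that along the path C2-N6 and C4-H4 change together. As for the hydrogen's new bond against the ring bond, the blind forecast that C8-H4 would change before C2-N6 along the path has the numbers leaning against it: the bond orders put C2-N6 ahead, though the lead is not large enough on every measure for a firm call.

Last item, the profile as a whole: the forecast that the path would run in one stage holds: the path has a single stage.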